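In `CC(C)(c1c(F)c(F)c(F)c(F)c1F)[C:4]#[CH:6].C[S:8][OH:9]>>CC(C)(c1c(F)c(F)c(F)c(F)c1F)[C:4](=[CH2:6])[S@@:8](C)=[O:9]`, the bonds C6-H9 and C4-S8 have to be made and the bond O9-H9 has to be broken.

As drawn, from left to right, this step is a syn addition of a sulfenic acid to an alkyne over five centres, giving the vinyl sulfoxide.

What are the two molecules on the left? One is the alkyne `[CH:6]#[C:4]C(C)(C)c1c(F)c(F)c(F)c(F)c1F`, whose triple bond joins C4 and C6. The other is the sulfenic acid `C[S:8][OH:9]`, in which S8 carries a methyl group and O9, and O9 carries H9.

What sits at the two alkyne carbons? C6 stands at the end of the chain and bears one hydrogen. C4 bears a carbon with two methyl groups, and that carbon also carries a benzene ring. The ring has six carbons, and five of them carry a fluorine atom, leaving only the point of attachment without one.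

What stands on the right? There is one molecule, the vinyl sulfoxide `C=C([S@@](C)=O)C(C)(C)c1c(F)c(F)c(F)c(F)c1F`, and it holds every atom of both molecules on the left. All three structures are drawn without formal charges.

Where do the reacting atoms end up? H9 passes from O9 to C6, which now bears two hydrogens and forms a methylene end. The link between C4 and C6 is drawn as a double bond in the product. C4 carries no hydrogen on either side.

What has become of the sulfur? S8 has two neighbours on the left and three on the right: the methyl group, O9 and C4. The sulfur-oxygen bond is drawn single in the acid and double in the sulfoxide, and the drawing gives S8 a defined configuration.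

Reaction energies are differences between the separate, relaxed molecules of the two sides; one set of geometries, optimised at B3LYP-D3(BJ)/def2-SVP, serves both levels; the comparison is of electronic energies in the gas phase. This step's reaction energy reads -28.2 kcal/mol at B3LYP-D3(BJ)/def2-SVP and -30.6 kcal/mol at ωB97M-V/def2-TZVP: a shift of -2.4 kcal/mol. For this class (289 counted steps), the median shift is -4.4 kcal/mol and eight of ten fall between -5.1 kcal/mol and -2.8 kcal/mol; this step, one of those counted, lies over that span. As to a further step of the class, take 4.4 kcal/mol off its reaction energy at B3LYP-D3(BJ)/def2-SVP to estimate the one at ωB97M-V/def2-TZVP, allowing 1.6 kcal/mol, as far as that span reaches from the median; the margin is on the shift between the two levels alone, not on how accurate either level is. Applied to this step, the rule turns -28.2 kcal/mol into -32.6 kcal/mol (less 4.4 kcal/mol), where ωB97M-V/def2-TZVP gives -30.6 kcal/mol, a gap of 2.0 kcal/mol, outside the margin.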